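I start with the drawing. Here is the 2-methoxyphenyl member: `COc1ccccc1[SiH2:7][CH2:9][C:3]#[N:8]>>COc1ccccc1[SiH2:7][N:8]=[C:3]=[CH2:9]`. Si7 carries two hydrogens and the aryl ring, and it is bonded to C9. C9 is bonded to C3, the carbon of the cyano group. Si7-N8 forms and Si7-C9 breaks. In the product C9-C3 and C3-N8 are both drawn double. The methoxy group stands on the ring carbon next to the one bonded to Si7. The 4-acetylphenyl member starts from `CC(=O)c1ccc([SiH2:7][CH2:9][C:3]#[N:8])cc1`. Its acetyl group stands para to Si7. The one change is the aryl group on Si7, an atom that gains one bond and loses another.

What would a forecaster say from the structures alone? The forecaster pictured silicon bound to both C9 and N8 at the transition state. It reasoned that a more electrophilic silicon would accept the incoming nitrogen lone pair more readily. The para acetyl group should pull electron density away from silicon. The ortho methoxy group should give electron density to the ring and slightly counteract this. The forecaster reasoned that the aryl group would act only indirectly, and that the difference would be small. It expected the 4-acetylphenyl member to have the lower barrier by a small margin.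

Unless something else is named, barriers are counted from the reactant at its lowest located minimum and given in electronic energy, in the gas phase, at ωB97M-V/def2-TZVP//B3LYP-D3(BJ)/def2-SVP. On the ranking, the blind forecast that the 4-acetylphenyl member would have the lower barrier holds: the barrier in electronic energy above the reactant at its lowest located minimum at ωB97M-V/def2-TZVP//B3LYP-D3(BJ)/def2-SVP in the gas phase for the 2-methoxyphenyl member, 56.0 kcal/mol, is higher than that for the 4-acetylphenyl member, 52.0 kcal/mol. The blind forecast of 1.5 kcal/mol for the gap by which the 4-acetylphenyl member would lie below the other, both barriers taken in electronic energy above the reactant at its lowest located minimum at ωB97M-V/def2-TZVP//B3LYP-D3(BJ)/def2-SVP in the gas phase, came out 2.5 kcal/mol too small.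

Back to the one change on Si7. In the calculation, the barrier in electronic energy above the reactant at its lowest located minimum at ωB97M-V/def2-TZVP//B3LYP-D3(BJ)/def2-SVP in the gas phase of the 4-acetylphenyl member lies 4.0 kcal/mol below that of the 2-methoxyphenyl member. The barrier in electronic energy above the reactant at its lowest located minimum at B3LYP-D3(BJ)/def2-SVP in the gas phase for the 2-methoxyphenyl member, 59.2 kcal/mol, is higher than that for the 4-acetylphenyl member, 54.9 kcal/mol.

I turn to the transition states and begin at Si7, where the change sits. I ask about Si7-N8 now. In the optimised structures, Si7-N8 at the transition state of the 2-methoxyphenyl member, 2.26 Å, is longer than that bond at the transition state of the 4-acetylphenyl member, 2.19 Å. Next comes Si7-C9, the bond that breaks. The bond orders are of Wiberg's kind, in the IAO basis, at B3LYP-D3(BJ)/def2-SVP. The two members are about the same in the Si7-C9 distance and the mean share of their change in bond order that the two forming and breaking bonds have made, all at the transition state.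

I take each member by itself. At the transition state of the 2-methoxyphenyl member, Si7-N8 is less advanced than Si7-C9. Si7-C9 is further along than Si7-N8 at the transition state of the 4-acetylphenyl member. How evenly do the bonds change? The 2-methoxyphenyl member has a synchronicity of 0.48 at the transition state of the 2-methoxyphenyl member, and the 4-acetylphenyl member has a synchronicity of 0.53 at the transition state of the 4-acetylphenyl member. Where on the path do the saddle points stand? The transition state is central in both members.

Where does the step end? The reaction energy in electronic energy between the reactant and the product, each at its lowest located minimum at ωB97M-V/def2-TZVP//B3LYP-D3(BJ)/def2-SVP in the gas phase for the 2-methoxyphenyl member, 10.8 kcal/mol, and that for the 4-acetylphenyl member, 10.3 kcal/mol, are about the same.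

Does the barrier go along with the Si7-N8 distance at the transition state?

In this pair the lower barrier in electronic energy above the reactant at its lowest located minimum at ωB97M-V/def2-TZVP//B3LYP-D3(BJ)/def2-SVP in the gas phase goes with the shorter Si7-N8 distance at the transition state.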